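The question is how high the barrier of the step `C[Si](C)(C)[C:10]1=[C:6](C#N)[C:3](=[O:8])[C:1](=[O:4])[O:9]1>>C[Si](C)(C)[C:10]([C:6](C#N)=[C:3]=[O:8])=[O:9].[C-:1]#[O+:4]` stands, and which number that word stands for.

The reactant is a five-membered ring. In it, C1 carries O4 and sits between the ring oxygen O9 and C3. C3 carries O8, C6 bears the cyano group, and C10 bears the trimethylsilyl group and is joined to O9. As drawn, from left to right, this step is a loss of carbon monoxide from a furan-2,3-dione to an alpha-oxoketene. O9-C1 and C1-C3 break, and C1 leaves with O4 as carbon monoxide, with C1-O4 rising to a triple bond. In the open chain that remains, C3-C6 rises to a double bond and O9-C10 rises to a double bond. C6-C10 drops to a single bond.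

From the structures, the forecaster reasoned that losing C1 would trade a weak, polarized ester linkage for the very strong bond of carbon monoxide. The forecaster expected the step to be accessible with heat but not easy. It reasoned that the new bond and the opening of the ring would roughly balance the loss of two ring bonds and the cost of the ketene. The forecaster expected a reaction close to thermoneutral and slightly downhill.

One saddle point carries several numbers, all correct, and the first of them needs its convention. Here the level is ωB97M-V/def2-TZVP//B3LYP-D3(BJ)/def2-SVP in the gas phase, energies are told in electronic energy and a barrier is measured from the reactant at its lowest located minimum, save where something else is named. The saddle point then stands at a barrier of 29.5 kcal/mol above the reactant at its lowest located minimum, in electronic energy at ωB97M-V/def2-TZVP//B3LYP-D3(BJ)/def2-SVP in the gas phase. The blind forecast of 30.0 kcal/mol for the barrier in electronic energy above the reactant at its lowest located minimum at ωB97M-V/def2-TZVP//B3LYP-D3(BJ)/def2-SVP in the gas phase was 0.5 kcal/mol too high, which counts as a hit.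

The kind of energy is the first thing to vary. The first correction leads to a barrier of 26.6 kcal/mol above the reactant at its lowest located minimum, in electronic energy with zero-point energy at ωB97M-V/def2-TZVP//B3LYP-D3(BJ)/def2-SVP in the gas phase. At B3LYP-D3(BJ)/def2-SVP in the gas phase, electronic energy with zero-point energy in place of electronic energy lowers the barrier, counted from the reactant at its lowest located minimum, by 2.9 kcal/mol. The enthalpy of activation is the enthalpy of the saddle point minus that of the reactant, each built from the electronic energy with zero-point and thermal terms. Enthalpy brings a barrier of 27.4 kcal/mol above the reactant at its lowest located minimum, in enthalpy at ωB97M-V/def2-TZVP//B3LYP-D3(BJ)/def2-SVP in the gas phase. Free energy comes next, with a barrier of 25.7 kcal/mol above the reactant at its lowest located minimum, in free energy (harmonic, 1 atm) at ωB97M-V/def2-TZVP//B3LYP-D3(BJ)/def2-SVP in the gas phase. The treatment of the low modes gives a barrier of 25.9 kcal/mol above the reactant at its lowest located minimum, in free energy (low modes after Grimme, 1 atm) at ωB97M-V/def2-TZVP//B3LYP-D3(BJ)/def2-SVP in the gas phase. The standard state is the last choice of this kind, with a barrier of 25.7 kcal/mol above the reactant at its lowest located minimum, in free energy (harmonic, 1 M) at ωB97M-V/def2-TZVP//B3LYP-D3(BJ)/def2-SVP in the gas phase and a barrier of 25.9 kcal/mol above the reactant at its lowest located minimum, in free energy (low modes after Grimme, 1 M) at ωB97M-V/def2-TZVP//B3LYP-D3(BJ)/def2-SVP in the gas phase.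

The level of theory can be varied as well. Level after level on the same structures (the saddle point and the minima on both sides, from B3LYP-D3(BJ)/def2-SVP), the barrier in electronic energy above the reactant at its lowest located minimum in the gas phase reads 30.1 kcal/mol at B3LYP-D3(BJ)/def2-SVP, 28.6 kcal/mol at M06-2X/6-311+G(d,p), 31.4 kcal/mol at M06-2X/6-31G(d), 37.2 kcal/mol at PBE0-D3(BJ)/def2-SVP and 29.5 kcal/mol at ωB97M-V/def2-TZVP. Against the level of the geometry, in electronic energy in the gas phase, the change from B3LYP-D3(BJ)/def2-SVP to M06-2X/6-311+G(d,p)//B3LYP-D3(BJ)/def2-SVP lowers the barrier, counted from the reactant at its lowest located minimum, by 1.5 kcal/mol. Beside that, in electronic energy in the gas phase, the change from B3LYP-D3(BJ)/def2-SVP to M06-2X/6-31G(d)//B3LYP-D3(BJ)/def2-SVP raises the barrier, counted from the reactant at its lowest located minimum, by 1.3 kcal/mol. Finally, in electronic energy in the gas phase, the change from B3LYP-D3(BJ)/def2-SVP to PBE0-D3(BJ)/def2-SVP//B3LYP-D3(BJ)/def2-SVP raises the barrier, counted from the reactant at its lowest located minimum, by 7.1 kcal/mol.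

Where the step leads is the last question. The path shows a reaction energy that comes to 16.1 kcal/mol between the minima at the two ends of the path, in electronic energy at ωB97M-V/def2-TZVP//B3LYP-D3(BJ)/def2-SVP in the gas phase. The geometry's level shows a reaction energy that comes to 22.2 kcal/mol between the minima at the two ends of the path, in electronic energy at B3LYP-D3(BJ)/def2-SVP in the gas phase. The two sides show a reaction energy that comes to 18.2 kcal/mol between the separate, relaxed molecules of the two sides, in electronic energy at ωB97M-V/def2-TZVP//B3LYP-D3(BJ)/def2-SVP in the gas phase. On this quantity, the blind forecast of -3.0 kcal/mol for the reaction energy in electronic energy between the separate, relaxed molecules of the two sides at ωB97M-V/def2-TZVP//B3LYP-D3(BJ)/def2-SVP in the gas phase was 21.2 kcal/mol too low.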